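What can be read off the drawings alone? One partner, `[NH:5]=[CH2:4]`, is a methylene end, C4, doubly bonded to N5, and each of the two atoms bears hydrogen only. The other partner, `NN[NH:2][C:1](N)=O`, has a carbonyl carbon, C1, that carries the oxygen, an amino group and N2. N2 bears one hydrogen and is the inner end of a chain of three nitrogens. In the product, `NN[NH:2][CH2:4][NH:5][C:1](N)=O`, C4 stands between N2 and N5. Two bonds form, C4-N2 and N5-C1. One bond, N2-C1, breaks. The double bond C4-N5 drops to a single bond. The reacting atoms C1, N2, C4 and N5 make a ring of four atoms at the transition state.

What would one say about the course with nothing but these drawings? The forecaster reasoned that C1 was the most electrophilic site and that N5 had an available lone pair. It expected N5 to attack C1 as the opening move, and it thought that this attack would weaken N2-C1. The forecaster argued that N2 could leave only once the attack was advanced, so N5-C1 should change before N2-C1. The forecaster pictured an addition and then a rupture with recapture, so the path should run in two stages. It expected the transition state to be central. The forecaster judged that a four-membered arrangement and the cutting of an amide-type bond should make the barrier costlier than that of a simple addition.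

Before any number can be weighed, its terms have to be known. For the energies, what follows is electronic energy at B3LYP-D3(BJ)/def2-SVP in the gas phase wherever nothing else is named, with each barrier counted from the complex of the two partners. For the bonds, the bond orders are of Wiberg's kind, in the IAO basis.

Where do the four atoms stand near the reactant end of the path? In the calculation, at 23% of the stretch of the path in which the bonds change the electronic energy at B3LYP-D3(BJ)/def2-SVP in the gas phase is 41.7 kcal/mol above the complex of the two partners, with C4-N2 at 1.92 Å (bond order 0.32), N5-C1 at 2.32 Å (0.07), N2-C1 at 1.51 Å (0.87). The forecast that N5 would attack C1 as the opening move does not hold: here C4-N2 is forming ahead of N5-C1.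

How high is the top? The path passes over a 49.2 kcal/mol barrier in electronic energy above the complex of the two partners at B3LYP-D3(BJ)/def2-SVP in the gas phase. Does a second functional on the same geometry change the figure? It gives a 49.2 kcal/mol barrier in electronic energy above the complex of the two partners at ωB97M-V/def2-TZVP//B3LYP-D3(BJ)/def2-SVP in the gas phase. On the height, the blind forecast of 33.0 kcal/mol for the barrier in electronic energy above the complex of the two partners at B3LYP-D3(BJ)/def2-SVP in the gas phase was 16.2 kcal/mol too low.

Where on the path does that top lie? The transition state comes at 37% of the stretch of the path in which the bonds change. As to its position, the blind forecast that the transition state would be central does not hold: judged by how far the bond changes have come, the transition state is early.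

What is left to do close to the product end, and which contact of the ring is still open there? The computed path shows that at 99% of the stretch of the path in which the bonds change the electronic energy at B3LYP-D3(BJ)/def2-SVP in the gas phase is 10.8 kcal/mol above the complex of the two partners, with C4-N2 at 1.44 Å (bond order 1.02), N5-C1 at 1.45 Å (0.97), N2-C1 at 2.22 Å (0.08).

Which bond moves when? One pair can be ranked: along the path C4-N2 changes before N2-C1. For the other pair, the blind forecast that N5-C1 would change before N2-C1 along the path stays open: the calculation does not settle it.

Does the path divide into parts? The forecast that the path would run in two stages does not hold: along the path the bonds change in one stage.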